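`C(c1[cH:8][c:5](-[c:10]2[cH:6]cc(F)c[c:9]2[F:3])[c:4]([CH2:2]N)c(n1)C)(=O)Nc1cc(on1)C`

The skeleton stays the same on both sides of this step: the pyridine keeps its amide to the methylisoxazole, its ring methyl, its aminomethyl group on C4 and its difluorophenyl ring on C5. The drawing is `C(c1[cH:8][c:5](-[c:10]2[cH:6]cc(F)c[c:9]2[F:3])[c:4]([CH2:2]N)c(n1)C)(=O)Nc1cc(on1)C`. Look at the single bond C10-C5: the difluorophenyl ring turns on it, and everything else rides along. No bond forms or breaks: this is a biaryl-type turn through the plane. Of the four atoms beside the axis, C6 bears a hydrogen, C9 bears a fluorine, C8 bears a hydrogen and C4 bears a methylene carbon. The amine hangs from that methylene, and the ring methyl stands on the pyridine carbon beside C4. Going through the plane brings C9 past C8 and C6 past C4. Geometries and energies come from a neural network potential named OrbMol v2.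

The forecaster, working from the drawing alone, weighed the two passing pairs against each other. The form drawn seemed the kinder of the two flat arrangements, with F3 meeting the small H8 and H6 meeting the aminomethyl group, and the far worse meeting of fluorine with aminomethyl avoided. The main cost was placed at H6 pressing into the methylene carbon and H2, made a little worse by the ring methyl beside C4, which propped the aminomethyl group and kept it from bending away, although the methylene could turn its hydrogen and amine above and below the ring plane. F3 against H8 was counted as a lesser extra charge, partly repaid by a mild electrostatic pull, H8 being acidic on an electron-poor ring beside the amide. Restored conjugation in the flat form and some splaying of both rings at C5 and C10 were allowed as further small relief. The forecaster therefore settled on a moderate barrier and a starting form strongly twisted yet short of perpendicular, with the open hydrogen side letting some conjugation survive.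

The potential mimics ωB97M-V with def2-TZVPD. Start with the shape. The twist of one ring against the other goes from about 55° at the start to 9° at the transition state and to about 80° at the end. The guess for the twist at the start, 62°, lay about 7° too wide. The dihedral angle C9-C10-C5-C4 is 171° at the saddle point. Look next at the frame around the turning ring. C10-C5 passes from 1.49 Å at the start to 1.50 Å in the transition structure and to 1.49 Å at the end. The angle C10-C5-C8 runs from 119° at the start to 119° in the transition structure and to 120° at the end. Now take the two passing pairs. Where C9 passes C8, the nearest approach is F3···H8 at 1.97 Å. Where C6 passes C4, the nearest approach is H6···H2 at 1.79 Å. Now comes the cost. Values are gas-phase electronic energy, measured from the starting form. This passage carries a 13.0 kcal/mol barrier. The path was followed from one initial conformer. The guess for the barrier, 10.5 kcal/mol, proved 2.5 kcal/mol too low. The ring then goes on to its end form, which faces a barrier of 11.8 kcal/mol for the way back. The step ends 1.2 kcal/mol above its start. The passage with C9 facing C4 was not computed.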